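On seeing `[H]/[N:4]=[C:9](\O)[N:7]=[C:8](N)N` set beside `N[C:8]1(N)[N:7]=[C:9](O)[NH:4]1`, the forecaster thought of a ring closure over a chain of four atoms. The drawn structures say this much to anyone: N4 and C8 are the two ends of the chain N4, C9, N7, C8. C8-N4 forms, and a ring of four atoms closes. C8 bears two amino groups, C9 bears the hydroxyl group, and N4 keeps its hydrogen.

What has to be known about the height of the barrier? The forecaster reasoned that the small ring should place the product above the open chain in energy. It thought that C8 would be a poor partner for an incoming nitrogen, since its amino groups were expected to feed electrons into it. The forecaster argued that the conjugation of the chain would have to be given up. It reasoned that the nitrogen lone pairs might ease the orbital demands somewhat, but that bringing the two chain ends within reach should remain costly. The forecaster concluded that the barrier would be high.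

What has to be known about the saddle point? The forecaster reasoned that a climb toward a product of high energy should put the transition state close to that product. The new bond was expected to be stretched beyond a normal single bond there.

Now to the calculation, and to begin with the course of the path: the path runs in one stage. How close have the two ends come at the top? The optimised saddle point, where the reacting atoms form a ring of four atoms, has a C8-N4 distance of 1.81 Å at the transition state. On that distance, the forecast of 1.95 Å for C8-N4 was 0.14 Å too long, which counts as a hit. For reference, the closed ring shows a C8-N4 distance of 1.60 Å at the product end of the path.

A distance alone does not tell how much bonding there is, and a convention is needed for that: charges are IAO charges and bond orders are Wiberg bond orders in the IAO basis, at B3LYP-D3(BJ)/def2-SVP. By that count the saddle point has a C8-N4 bond order of 0.56 at the transition state, and C8-N4 stands at 70% of its change in bond order. Around the ring the calculation finds a C8-N7 bond order of 1.00, a C9-N7 bond order of 1.51 and a C9-N4 bond order of 1.25. As to where along the path this point lies, the blind forecast that the transition state would be late holds: the transition state is late.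

How is charge spread over the two atoms that join? The open chain has C8 with a charge of 0.40 e at the reactant end of the path and N4 with a charge of -0.57 e. At the top stand C8 with a charge of 0.45 e at the transition state and N4 with a charge of -0.55 e.

What remains is the energy, and here the convention comes in advance: barriers are counted from the minimum at the reactant end of the path; unless something else is named they are given in electronic energy, in the gas phase, at ωB97M-V/def2-TZVP//B3LYP-D3(BJ)/def2-SVP. Between chain and ring there is a reaction energy in electronic energy between the minima at the two ends of the path at ωB97M-V/def2-TZVP//B3LYP-D3(BJ)/def2-SVP in the gas phase that comes to 38.7 kcal/mol. The closure has a barrier of 41.8 kcal/mol in electronic energy above the minimum at the reactant end of the path at ωB97M-V/def2-TZVP//B3LYP-D3(BJ)/def2-SVP in the gas phase. The blind forecast of 40.0 kcal/mol for the barrier in electronic energy above the minimum at the reactant end of the path at ωB97M-V/def2-TZVP//B3LYP-D3(BJ)/def2-SVP in the gas phase was 1.8 kcal/mol too low, which counts as a hit.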